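`C/[CH:1]=[S+:6]/[O-:7].CC(C)(C)[C:2]#[CH:3]>>CC(C)(C)[C:2]1=[CH:3][C@H:1](C)[S:6][O:7]1`

`N#CC/[CH:1]=[S+:6]/[O-:7].CC(C)(C)[C:2]#[CH:3]>>CC(C)(C)[C:2]1=[CH:3][C@H:1](CC#N)[S:6][O:7]1`

Read from left to right, both reactions drawn here are of one class: each is a 1,3-dipolar cycloaddition of a sulfine (a thiocarbonyl oxide) to an alkyne.

The methyl member and the cyanomethyl member share one alkyne, tert-butylacetylene, in which C2 carries the tert-butyl group and C3 carries a hydrogen. They also share the working part of the sulfine: C1 is double-bonded to S6, which bears a formal plus charge, and S6 is bonded to O7, which bears a formal minus charge. C1 also carries one hydrogen. In both reactions two bonds form, C1-C3 and O7-C2, so the carbon end of the sulfine joins the alkyne carbon bearing hydrogen, and its oxygen end joins the alkyne carbon bearing the tert-butyl group. No bond is broken outright as drawn: C1-S6 drops to a single bond and C3-C2 drops to a double bond. The one group that differs sits directly on C1, an atom that gains a bond: the methyl member has a methyl group there, and the cyanomethyl member has a methylene carrying a cyano group. Each product is a neutral five-membered ring running C1, C3, C2, O7, S6 and back to C1, with the tert-butyl group on C2 and the varied group on C1.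

The zero of both barriers is the separated molecules; which barrier is the lower is said only for gaps over 1.0 kcal/mol; each structure is the one optimised at B3LYP-D3(BJ)/def2-SVP, whatever the level of its energy; the kind of energy and the medium stay the same throughout: electronic energy, in the gas phase.

The methyl member's barrier stands at 19.7 kcal/mol and the cyanomethyl member's at 17.9 kcal/mol at M06-2X/def2-TZVP: the two lie 1.8 kcal/mol apart, and the cyanomethyl member has the lower barrier.

At ωB97M-V/def2-TZVP the barrier is 19.5 kcal/mol for the methyl member and 18.0 kcal/mol for the cyanomethyl member; the gap is 1.5 kcal/mol, and the lower barrier is the cyanomethyl member's.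

From M06-2X/def2-TZVP to ωB97M-V/def2-TZVP the methyl member's barrier moves by -0.2 kcal/mol and the cyanomethyl member's by +0.1 kcal/mol; the gap between the two, counted as the cyanomethyl member's barrier less the methyl member's, changes from -1.8 kcal/mol to -1.5 kcal/mol, by 0.3 kcal/mol.

Over 566 counted pairs, made of 461 reactions of this class, a barrier's move has a median size of 0.6 kcal/mol, a gap's move one of 0.2 kcal/mol, and eight of ten gaps move by no more than 0.5 kcal/mol; among the 259 pairs with a called gap at M06-2X/def2-TZVP the order is the same at ωB97M-V/def2-TZVP for 251, the other way round for none and too close to call for 8; the count holds this pair too.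

Should a further pair of this class come up, take the gap at M06-2X/def2-TZVP as the estimate of the gap at ωB97M-V/def2-TZVP, usually to within 0.5 kcal/mol; the barriers themselves move at least twice as far: 0.6 kcal/mol in the median against 0.2 kcal/mol; these numbers leave aside how near either level comes to the truth.

For this pair the gap's move is 0.3 kcal/mol: within the 0.5 kcal/mol of eight in ten; the pair's order holds: the cyanomethyl member has the lower barrier at M06-2X/def2-TZVP and at ωB97M-V/def2-TZVP.

How often such an estimate holds was counted on some computed cases of the class; for further cases it may hold less often.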